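The one bond that has to be made in `CC(C)C[C:4]#[N+:8][N-:2]/[C:9](C)=[N:6]/C1CC1>>CC(C)C[c:4]1[n:6](C2CC2)[c:9](C)[n:2][n:8]1` is C4-N6, and the drawing marks no bond as broken outright. As drawn, from left to right, this step is a ring closure of an N-imidoyl nitrile imine to a 4H-1,2,4-triazole.

On the left, C4 carries the branched alkyl chain and stands in a triple bond to N8, which bears a formal positive charge. N8 is joined to N2, which bears a formal negative charge, and N2 is joined to C9. C9 carries a methyl group and stands in a double bond to N6, and N6 carries the cyclopropyl group. The atoms C4, N8, N2, C9 and N6 thus make up an open chain, and its two ends, C4 and N6, are the atoms that join.

On the right, both formal charges are gone, and each of the three substituents stays on its atom. The product is drawn with a five-membered ring that holds three nitrogen atoms and two carbon atoms. In that ring, N2 and N8 are neighbours, and N6 lies between C4 and C9. C4-N8 is drawn triple on the left, C9-N6 double and N2-C9 single; on the right each of them is a bond of the ring. The drawing leaves open how high the climb to the C4-N6 bond stands and where along the path the transition state lies.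

What follows is electronic energy at B3LYP-D3(BJ)/def2-SVP in the gas phase, with each barrier counted from the minimum at the reactant end of the path, wherever nothing else is named. Charges are IAO charges and bond orders are Wiberg bond orders in the IAO basis. The path runs in one stage.

Where on this path does the transition state lie? The transition state comes at 17% of the stretch of the path in which the bonds change. And how high is the climb to it? The climb comes out as a barrier of 6.2 kcal/mol in electronic energy above the minimum at the reactant end of the path at B3LYP-D3(BJ)/def2-SVP in the gas phase. Right beside it stands a barrier of 4.7 kcal/mol in electronic energy above the minimum at the reactant end of the path at ωB97M-V/def2-TZVP//B3LYP-D3(BJ)/def2-SVP in the gas phase.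

The atoms to look at on the saddle are C4 and N6: how far apart are they there? 17% of the way along the stretch of the path in which the bonds change, the electronic energy at B3LYP-D3(BJ)/def2-SVP in the gas phase lies 6.2 kcal/mol above the minimum at the reactant end of the path; C4-N6 measures 2.45 Å (bond order 0.19). How far has the bond change come at the transition state? Judged by how far the bond change has come at the transition state, 12% (under 40% early, over 60% late), the transition state is early; the per cent of the stretch says where it lies on the way, which is another measure. Where along the stretch does C4-N6 reach the middle of its change? C4-N6 has made half of its change by 57% of the stretch of the path in which the bonds change.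

What distance separates C4 from N6 near the close of the stretch? 99% of the way along the stretch of the path in which the bonds change, the electronic energy at B3LYP-D3(BJ)/def2-SVP in the gas phase lies 32.6 kcal/mol below the minimum at the reactant end of the path; C4-N6 measures 1.48 Å (bond order 1.12). At 99% of that stretch the path is not yet at its end: the energy there lies 15.8 kcal/mol above the minimum at the product end of the path. The step has a reaction energy that comes to -48.4 kcal/mol in electronic energy between the minima at the two ends of the path at B3LYP-D3(BJ)/def2-SVP in the gas phase. B3LYP-D3(BJ)/def2-SVP puts this step's reaction energy too high: on the same geometries ωB97M-V/def2-TZVP gives -56.3 kcal/mol.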